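What could the forecaster see, and what not? It had the two drawn structures, the open chain `C[CH2:4][C:1](=O)/[C:7](N)=[CH:2]/N` and the ring compound `C[CH2:4][C@:7]1(N)[C:1](=O)[C@H:2]1N`, and the list of bonds that change. It had no geometry, no energy and no bond order.

The drawing alone says this. The ethyl group hangs on the carbonyl carbon C1 through C4. In the product the same C4 sits on C7, so C4-C1 breaks and C4-C7 forms. C1 and C2 are both neighbours of C7, and C1-C2 closes, which gives a ring of three carbon atoms. The carbonyl group stays on C1, and the two amino groups stay on C7 and C2.

From there the forecaster reasoned toward a barrier. It argued that an alkyl group should migrate poorly. It thought that the amino group on C2 would stabilise the open chain through conjugation with the carbonyl group, and that this conjugation would be given up along the way. The forecaster judged the small ring ketone to be costly, so it expected the step to run strongly uphill. On the position of the saddle point the forecaster inferred that an uphill step should have a late, product-like transition state. The ring was expected to be largely closed there, with the ethyl group mostly handed over. For the lengths it expected C1-C2 to be the shorter contact, and it expected C4-C7 to be somewhat longer yet within bonding range.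

What has to be known first is the geometry of the saddle point. The reacting atoms form a ring of four atoms there, and the optimised structure has a C4-C7 distance of 2.13 Å at the transition state. The forecast of 2.10 Å for C4-C7 was 0.03 Å too short, which counts as a hit. What of the ring-closing contact? The same structure shows a C1-C2 distance of 1.56 Å, set against a C1-C2 distance of 1.48 Å at the product end of the path. On this bond, the blind forecast of 1.95 Å for C1-C2 at the transition state was 0.39 Å too long.

How high is the climb? A convention is needed before any energy: what follows is electronic energy at ωB97M-V/def2-TZVP on geometries from B3LYP-D3(BJ)/def2-SVP in the gas phase wherever nothing else is named, with each barrier counted from the minimum at the reactant end of the path. The calculation finds a reaction energy of 42.5 kcal/mol in electronic energy between the minima at the two ends of the path at ωB97M-V/def2-TZVP//B3LYP-D3(BJ)/def2-SVP in the gas phase. Does the height depend on the functional? B3LYP-D3(BJ) itself returns a 93.3 kcal/mol barrier in electronic energy above the minimum at the reactant end of the path at B3LYP-D3(BJ)/def2-SVP in the gas phase. The saddle point then stands at a 90.5 kcal/mol barrier in electronic energy above the minimum at the reactant end of the path at ωB97M-V/def2-TZVP//B3LYP-D3(BJ)/def2-SVP in the gas phase. As to that height, the blind forecast of 56.0 kcal/mol for the barrier in electronic energy above the minimum at the reactant end of the path at ωB97M-V/def2-TZVP//B3LYP-D3(BJ)/def2-SVP in the gas phase was 34.5 kcal/mol too low.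

Where along the path does the saddle point lie? That calls for bond orders, and charges are IAO charges and bond orders are Wiberg bond orders in the IAO basis, at B3LYP-D3(BJ)/def2-SVP. For the closing bond, C1-C2 has made 87% of its change in bond order at the transition state. For the migrating carbon, C4-C1 has made 50% of its change in bond order, and C4-C7 has made 29% of its change in bond order. Over all of them, the three forming and breaking bonds have made 55% of their change in bond order on average. The blind forecast that the transition state would be late does not hold: the transition state is central.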